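`C[N+:6](C)([O-:3])[CH2:5][C:1]#[C:9]C1CC1`

Start with the groups, which you can read straight off the drawing: two methyl groups on the nitrogen N6, a methylene C5 next to it, and a cyclopropyl group on the alkyne carbon C9: `C[N+:6](C)([O-:3])[CH2:5][C:1]#[C:9]C1CC1>>C[N:6](C)[O:3][C:9](C1CC1)=[C:1]=[CH2:5]`. The step drawn here, read from left to right, is a [2,3] shift of propargylamine N-oxides to O-allenyl hydroxylamines. What do you have on the left? You have one molecule with two formal charges, plus on N6 and minus on O3. C5 links N6 to the alkyne, and C1 and C9 are the two alkyne carbons. And on the right? Again you have one molecule, an isomer of the first, and now it carries no formal charges. O3 is the link between N6 and C9, and C9, C1 and C5 make up the allene chain. Which bond is new? C9-O3 forms. Which bond is gone? C5-N6 breaks. Which carbon receives the oxygen? It is C9, three bonds along the chain from N6, and the carbon that bears the cyclopropyl group. What happens inside the chain? C1-C5 rises to a double bond, and C9-C1, a triple bond on the left, is drawn as a double bond on the right. C1 stands between two double bonds on the product side, and C5 is a terminal methylene there.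

Throughout this class one molecule becomes another; both reaction energies are differences between the reactant and the product, each at its lowest located minimum, product side less reactant side; geometries, harmonic frequencies and energies are all computed at B3LYP-D3(BJ)/def2-SVP in the gas phase; free energies are for ideal gases at 298.15 K, each species at 1 atm; the entropy term of a correction is minus that temperature times the change of entropy, so a loss of entropy gives it a plus sign. The correction of this step is -2.2 kcal/mol: its reaction energy is -18.4 kcal/mol in electronic energy and -20.6 kcal/mol in free energy. -1.1 kcal/mol is the entropy term by itself: with the count of molecules unchanged, translation carries over and rotation nearly so; the rest of the correction, -1.1 kcal/mol, is zero-point energy and thermal enthalpy. Over all 17,607 computed steps in which one molecule becomes another, whatever their class, none larger than 26 non-hydrogen atoms, the corrections have their median at +0.1 kcal/mol; -1.6 kcal/mol to +3.1 kcal/mol holds four in five; for any such step of a class not counted here the rule by the count of molecules lets the electronic reaction energy stand as the estimate; margin 3.0 kcal/mol. Narrowed to this class (36 counted steps) the median correction is -1.8 kcal/mol and four in five fall between -2.7 kcal/mol and -1.6 kcal/mol; this step's own correction lies inside that range. For a further step of the class: take 1.8 kcal/mol off its electronic reaction energy to obtain the one in free energy; margin 0.9 kcal/mol (how far that range reaches from its median: at least four in five of the counted steps stay within that margin); such a margin covers the correction alone and says nothing of how accurate either reaction energy is. Worked on this step, the rule by the count of molecules keeps -18.4 kcal/mol; the calculation has -20.6 kcal/mol; the two lie 2.2 kcal/mol apart, inside the count's margin of 3.0 kcal/mol. By the class's rule the estimate is -18.4 kcal/mol less 1.8 kcal/mol, or -20.2 kcal/mol: a gap of 0.4 kcal/mol to the computed -20.6 kcal/mol, inside that rule's margin of 0.9 kcal/mol; here the class's rule comes nearer. B3LYP-D3(BJ)/def2-SVP puts this step's electronic reaction energy too low: on the same geometries ωB97M-V/def2-TZVP gives -12.8 kcal/mol.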